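`CO[c:2]1o[cH:1][cH:4][cH:9]1.N#C[C:5]#[C:7]C#N>>CO[C@:2]12O[C@H:1]([CH:4]=[CH:9]1)[C:7](C#N)=[C:5]2C#N`

`CC[c:2]1o[cH:1][cH:4][cH:9]1.N#C[C:5]#[C:7]C#N>>CC[C@:2]12O[C@H:1]([CH:4]=[CH:9]1)[C:7](C#N)=[C:5]2C#N`

Read from left to right, both reactions drawn here are of one class: each is a Diels-Alder reaction with an alkyne as the dienophile.

The partner stays the same in both reactions: dicyanoacetylene, with the carbon-carbon triple bond C5-C7 and a cyano group on each of its two carbons. The other molecule is also built the same way in both, a furan with one substituent on C2. Its ring runs from C2 through C9, C4 and C1 to the ring oxygen and back to C2, and those four carbons serve as the diene.

Two bonds form, C2-C5 and C1-C7, and no bond breaks outright. Within the old furan, C2-C9 drops to a single bond, C4-C1 drops to a single bond and C9-C4 rises to a double bond. The triple bond C5-C7 drops to a double bond.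

The one group that changes sits directly on C2, an atom that takes a new bond. The methoxy member carries a methoxy group there, attached through its oxygen. The ethyl member carries an ethyl group, attached through its methylene carbon.

Each product is a bicycle: a new six-membered ring of C2, C9, C4, C1, C7 and C5, bridged across C2 and C1 by the old ring oxygen. The varied group remains on bridgehead C2, and the cyano groups remain on C5 and C7.

Electronic energy and the level B3LYP-D3(BJ)/def2-SVP apply to every barrier here; both media use one set of geometries, optimised in the gas phase; which barrier is the lower is said only for gaps over 1.0 kcal/mol; for either member a barrier is the height above the separated molecules.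

The methoxy member's barrier stands at 7.3 kcal/mol and the ethyl member's at 11.0 kcal/mol in the gas phase: the two lie 3.7 kcal/mol apart, and the methoxy member has the lower barrier.

The barriers in a conductor-like polarizable continuum model of acetonitrile are 4.4 kcal/mol for the methoxy member and 7.6 kcal/mol for the ethyl member: the methoxy member has the lower barrier, by 3.2 kcal/mol.

From the gas phase to the conductor-like model of acetonitrile the methoxy member's barrier moves by -2.9 kcal/mol and the ethyl member's by -3.4 kcal/mol; the gap between the two, counted as the ethyl member's barrier less the methoxy member's, changes from +3.7 kcal/mol to +3.2 kcal/mol, by 0.5 kcal/mol.

Taking the counted pairs of the class together, 61 pairs of 81 reactions, a barrier's move has a median size of 1.3 kcal/mol, a gap's move one of 0.5 kcal/mol, and eight of ten gaps move by no more than 0.9 kcal/mol; 39 of the pairs have a gap that is called in the gas phase: in the conductor-like model of acetonitrile the order is kept in 37 of these, turned round in none and too close to call in 2; the count takes in this pair too.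

With a further pair of the class in view, what the gap is in the gas phase serves as the estimate in the conductor-like model of acetonitrile, and eight of ten stay within 0.9 kcal/mol of that; against a gap's 0.5 kcal/mol, a barrier's own median move is 1.3 kcal/mol: twice as much or more; what is counted is what the change of medium does to a pair's gap, not the error of the continuum model.

Worked on this pair: a move of 0.5 kcal/mol, within the allowance of 0.9 kcal/mol; the methoxy member has the lower barrier in the gas phase and in the conductor-like model of acetonitrile alike: the order holds.

How often such an estimate holds was counted on some computed cases of the class; for further cases it may hold less often.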